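`CC[C:6](=[O:7])/[CH:4]=[C:8](/C)[O:1][C:5](=O)c1ccc(Cl)cc1>>CC/[C:6]([O:7][C:5](=O)c1ccc(Cl)cc1)=[CH:4]/[C:8](C)=[O:1]`

`CC[C:6](=[O:7])/[CH:4]=[C:8](/C)[O:1][C:5](=O)COC>>CC/[C:6]([O:7][C:5](=O)COC)=[CH:4]/[C:8](C)=[O:1]`

The two reactions drawn here belong to one class: read from left to right, each is a 1,5-shift of an acyl group between the two oxygens of an enol ester of a 1,3-dicarbonyl compound.

In the 4-chlorophenyl member and the methoxymethyl member alike, the reactant is built on the same carbon chain. C6 is a ketone carbon, double-bonded to O7 and bearing an ethyl group. It is joined to C4, which is double-bonded to C8, and C8 bears a methyl group and O1. O1 links C8 to the acyl carbon C5, which carries its own carbonyl oxygen.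

The reacting atoms are also the same in both members: O7-C5 forms and O1-C5 breaks, so the acyl group passes from O1 to O7. In the same step, C6-C4 rises to a double bond and C8-O1 rises to a double bond, while O7-C6 drops to a single bond and C4-C8 drops to a single bond.

The one group that is changed stands on C5, an atom that gains one bond and loses another. In the 4-chlorophenyl member, C5 is bonded to a phenyl ring with chlorine at the position opposite the point of attachment. In the methoxymethyl member, C5 is bonded to a methylene carbon that carries a methoxy group.

Each product is an isomer of its reactant and again an enol ester. C8 is now a ketone carbon bearing the methyl group and O1, and C6 is the enol carbon bearing the ethyl group and O7, with the acyl group on O7.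

The kind of energy and the level stay the same throughout: electronic energy, at B3LYP-D3(BJ)/def2-SVP; both members' barriers are counted from the reactant at its lowest located minimum; no structure is optimised anew in the solvent model: the geometries are the gas-phase ones; two barriers that lie 1.0 kcal/mol or less apart count as too close to call.

In the gas phase the calculation gives 15.4 kcal/mol for the 4-chlorophenyl member and 14.0 kcal/mol for the methoxymethyl member; the methoxymethyl member's is the lower by 1.4 kcal/mol.

In a conductor-like polarizable continuum model of acetonitrile one finds a barrier of 15.5 kcal/mol for the 4-chlorophenyl member and of 14.0 kcal/mol for the methoxymethyl member: the two lie 1.5 kcal/mol apart, and the methoxymethyl member has the lower barrier.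

The barriers move by +0.1 kcal/mol for the 4-chlorophenyl member and by 0.0 kcal/mol for the methoxymethyl member between the gas phase and the conductor-like model of acetonitrile; the gap, the methoxymethyl member's barrier less the 4-chlorophenyl member's, goes from -1.4 kcal/mol to -1.5 kcal/mol: a move of 0.1 kcal/mol.

For the 311 pairs counted in this class, which 235 reactions make up, by size, the median move is 0.5 kcal/mol for a barrier and 0.3 kcal/mol for a gap, and eight gaps of ten move by 0.8 kcal/mol or less; 175 of the pairs have a gap that is called in the gas phase: in the conductor-like model of acetonitrile the order is kept in 149 of these, turned round in none and too close to call in 26; this pair is among those counted.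

Turning to a further pair of the class, what the gap is in the gas phase serves as the estimate in the conductor-like model of acetonitrile, and eight of ten stay within 0.8 kcal/mol of that; the barriers themselves move somewhat further: 0.5 kcal/mol in the median against 0.3 kcal/mol, less than twice as far; what is counted is what the change of medium does to a pair's gap, not the error of the continuum model.

With 0.1 kcal/mol, the move of this pair's gap lies within the allowance of 0.8 kcal/mol; and the order stands: the lower barrier is the methoxymethyl member's in the gas phase and in the conductor-like model of acetonitrile.

How often such an estimate holds was counted on some computed cases of the class; for further cases it may hold less often.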